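A three-membered ring with a vinyl group waiting beside it: the forecaster thought of a ring opening tied to a shift of that vinyl group. I keep that thought and read the structures myself.

The reactant is `[H]/N=[C:7]1\[N:6](C)[C:1]1(C)[CH:5]=C`. C7, N6 and C1 make the small ring. C7 carries the exocyclic imine. N6 carries a methyl group. C1 carries a methyl group and the vinyl carbon C5. The product is `[H]/N=[C:7]([CH:5]=C)\[C:1](C)=[N:6]/C`, an open chain. I compare the two drawings. C7-N6 breaks. C1-C5 breaks. C7-C5 forms. C1-N6 rises to a double bond. The reacting atoms C1, C5, C7 and N6 form a ring of four atoms at the transition state. That is all the drawings give me.

Now the forecaster's reasoning. The forecaster reasoned that stretching the ring bond would leave lone-pair character on N6 and make C7 electron-poor. It thought the exocyclic imine nitrogen could support C7 by donation. The forecaster judged the vinyl group a natural migrating group, because its pi system could bridge both carbons at once. It reasoned that the methyl group on C1 should help C1 let the vinyl group go. The forecaster argued that three bonds changing in a small ring would force a bent bridge, and it expected this to cost energy. It expected the price to stay below that of an unassisted alkyl shift. On position, the forecaster reasoned that a strongly energy-releasing step should put the transition state before the middle. It thought the need to break the bond to the vinyl carbon would push the other way, so it guessed central. The forecaster pictured the ring bond stretched beyond a single bond there, and it pictured the new bond to the vinyl carbon as still long.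

I turn to the geometry of the saddle point. The calculation gives 1.75 Å for C1-C5 and 2.46 Å for C7-N6 and 2.10 Å for C7-C5 at the transition state. I need a convention for what comes next: the bond orders are of Wiberg's kind, in the IAO basis and the charges are IAO charges, at B3LYP-D3(BJ)/def2-SVP on the data set's geometries. For the ring bond the calculation gives a bond order of 0.24 for C7-N6 at the transition state, and for the new bond a bond order of 0.34 for C7-C5. The bond to the leaving vinyl carbon shows a bond order of 0.58 for C1-C5, and the growing imine bond shows a bond order of 1.34 for C1-N6. I set two of them side by side: the bond order of C7-N6 at the transition state, 0.24, is smaller than that of C1-C5, 0.58. On how much of its change each bond shows: C7-N6 stands at 81% of its change in bond order at the transition state, C1-C5 stands at 44% of its change in bond order, and C7-C5 stands at 32% of its change in bond order. At the transition state, C7-N6 is further along than C1-C5, and at the transition state, C7-N6 is further along than C7-C5. Over the set, on average the three forming and breaking bonds stand at 52% of their change in bond order at the transition state. I check where the charge sits. The calculation puts a charge of -0.44 e on N6 and a charge of 0.22 e on C7.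

Now the energies, and a convention for them: energies are given in electronic energy at B3LYP-D3/TZVP in the gas phase, unless something else is named, and a barrier is counted from the reactant as the data set optimised it on its own. The RGD1 data set reports no path followed from this saddle point at a DFT level; it assigned the saddle point to this reaction with a trained classifier; the energies, at B3LYP-D3/TZVP, are the set's own, and the bond orders and charges are ours, at B3LYP-D3(BJ)/def2-SVP on the set's geometries. The data set lists this step in the opposite direction: the side told here as the reactant is the one that it lists as the product, and the barrier told here is counted from the data set's own energies of the saddle point and of that side. The calculation gives a barrier in electronic energy at B3LYP-D3/TZVP in the gas phase (above the reactant as the data set optimised it on its own) that comes to 64.8 kcal/mol. For the two sides it gives a reaction energy in electronic energy at B3LYP-D3/TZVP in the gas phase (between the molecules of the two sides, each as the data set optimised it on its own) that comes to -22.0 kcal/mol. For the way back it gives a reverse barrier of 86.8 kcal/mol in electronic energy at B3LYP-D3/TZVP in the gas phase (above the product as the data set optimised it on its own).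

I go through the items one at a time. On the height: the blind forecast of 35.0 kcal/mol for the barrier in electronic energy at B3LYP-D3/TZVP in the gas phase (above the reactant as the data set optimised it on its own) came out 29.8 kcal/mol too low. On the position of the saddle point: the blind forecast that the transition state would be central holds: the transition state is central. On the ring bond: the blind forecast of 1.95 Å for C7-N6 at the transition state came out 0.51 Å too short. On the new bond: the forecast of 2.15 Å for C7-C5 came out 0.05 Å too long, which counts as a hit.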